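`C[C:8]1=[C:7](C(F)F)[CH2:2][O:5][S@@:3](=O)[CH2:6]1`

What exactly is the barrier for this step, when several different numbers get quoted for it?

Begin with what the drawing shows. A methyl group sits on C8 and a difluoromethyl group on C7, and those two carbons share the ring's double bond. Beside them stand two methylene carbons: C2 links C7 to the ring oxygen O5, and C6 links C8 to the sulfur S3, which carries one more oxygen outside the ring. The drawn ring has six atoms.

The step is `C[C:8]1=[C:7](C(F)F)[CH2:2][O:5][S@@:3](=O)[CH2:6]1>>C[C:8]([C:7](C(F)F)=[CH2:2])=[CH2:6].O=[S:3]=[O:5]`.

The step drawn here, read from left to right, is a retro-hetero-Diels-Alder loss of sulfur dioxide from a sultine to a diene.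

C2-O5 and C6-S3 break, C8-C7 drops to a single bond, and C6-C8, C7-C2 and S3-O5 rise to double bonds.

The forecaster reasoned that both breaking bonds were weak. It argued that the small, very stable sulfur dioxide would drive the loss. The forecaster thought neither the methyl group nor the difluoromethyl group should raise the barrier much. It reasoned that two sigma bonds would be traded for two pi bonds, and that the ring would be a bit more stable electronically. It expected the products to lie above the ring in electronic energy.

For the energies that come next, unless something else is named, an energy here is an electronic energy at ωB97M-V/def2-TZVP on geometries from B3LYP-D3(BJ)/def2-SVP in the gas phase and a barrier is counted from the reactant at its lowest located minimum.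

The calculation finds a 22.3 kcal/mol barrier above the reactant at its lowest located minimum, in electronic energy at ωB97M-V/def2-TZVP//B3LYP-D3(BJ)/def2-SVP in the gas phase.

The blind forecast of 19.0 kcal/mol for the barrier in electronic energy above the reactant at its lowest located minimum at ωB97M-V/def2-TZVP//B3LYP-D3(BJ)/def2-SVP in the gas phase came out 3.3 kcal/mol too low.

Now go through the kinds of energy one at a time. The next kind gives a 20.7 kcal/mol barrier above the reactant at its lowest located minimum, in electronic energy with zero-point energy at ωB97M-V/def2-TZVP//B3LYP-D3(BJ)/def2-SVP in the gas phase. Then comes a 20.6 kcal/mol barrier above the reactant at its lowest located minimum, in enthalpy at ωB97M-V/def2-TZVP//B3LYP-D3(BJ)/def2-SVP in the gas phase. The step then shows a 21.3 kcal/mol barrier above the reactant at its lowest located minimum, in free energy (harmonic, 1 atm) at ωB97M-V/def2-TZVP//B3LYP-D3(BJ)/def2-SVP in the gas phase. Treating the low modes separately gives a 21.0 kcal/mol barrier above the reactant at its lowest located minimum, in free energy (low modes after Grimme, 1 atm) at ωB97M-V/def2-TZVP//B3LYP-D3(BJ)/def2-SVP in the gas phase.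

The standard state of a free energy names the reference pressure or concentration at which each species is counted. On the molar scale stands a 21.3 kcal/mol barrier above the reactant at its lowest located minimum, in free energy (harmonic, 1 M) at ωB97M-V/def2-TZVP//B3LYP-D3(BJ)/def2-SVP in the gas phase. Its partner is a 21.0 kcal/mol barrier above the reactant at its lowest located minimum, in free energy (low modes after Grimme, 1 M) at ωB97M-V/def2-TZVP//B3LYP-D3(BJ)/def2-SVP in the gas phase.

Next, where does the count start? The minimum at the reactant end of the path is a starting point of its own. Counting from it gives a 19.5 kcal/mol barrier above the minimum at the reactant end of the path, in electronic energy at ωB97M-V/def2-TZVP//B3LYP-D3(BJ)/def2-SVP in the gas phase.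

Last, consider where the step leads. The step has a reaction energy that comes to 2.6 kcal/mol between the minima at the two ends of the path, in electronic energy at ωB97M-V/def2-TZVP//B3LYP-D3(BJ)/def2-SVP in the gas phase. It also has a reaction energy that comes to 4.8 kcal/mol between the minima at the two ends of the path, in electronic energy at B3LYP-D3(BJ)/def2-SVP in the gas phase. The calculation adds a reaction energy that comes to 9.1 kcal/mol between the separate, relaxed molecules of the two sides, in electronic energy at ωB97M-V/def2-TZVP//B3LYP-D3(BJ)/def2-SVP in the gas phase.

The blind forecast of 4.0 kcal/mol for the reaction energy in electronic energy between the separate, relaxed molecules of the two sides at ωB97M-V/def2-TZVP//B3LYP-D3(BJ)/def2-SVP in the gas phase came out 5.1 kcal/mol too low.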